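`CO[C:8](=[CH2:9])[C:2](OC)=[CH2:1].FC[CH:7]=[O:3]`

Six atoms, C1, C2, C8, C9, C7 and O3, make up the ring in which the bonds change in `CO[C:8](=[CH2:9])[C:2](OC)=[CH2:1].FC[CH:7]=[O:3]>>CO[C:8]1=[C:2](OC)[CH2:1][O:3][C@@H:7](CF)[CH2:9]1`. C2 and C8 each bear a methoxy group, and C7 bears a fluoromethyl group. The methylene end C9 meets the aldehyde carbon C7, so C9-C7 forms. The methylene end C1 meets the oxygen O3, so C1-O3 forms. C8-C2 rises to a double bond, while C9-C8, C2-C1 and C7-O3 each drop to a single bond. The step drawn here, read from left to right, is a hetero-Diels-Alder reaction of a diene with a heterodienophile.

How high is the barrier of this step, from which zero is it counted, and how does the number move with the level of theory and the medium? For the discussion of these questions, unless something else is named, an energy here is an electronic energy at ωB97M-V/def2-TZVP on geometries from B3LYP-D3(BJ)/def2-SVP in the gas phase and a barrier is counted from the separated molecules. The path computed for this step runs through the exo saddle point, though the endo one is lower in energy. The calculation assigns the step a 26.2 kcal/mol barrier above the separated molecules, in electronic energy at ωB97M-V/def2-TZVP//B3LYP-D3(BJ)/def2-SVP in the gas phase.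

The two partners can also meet in a complex, and this minimum offers a second starting point for the count. From that zero the same saddle point has a 28.5 kcal/mol barrier above the complex of the two partners, in electronic energy at ωB97M-V/def2-TZVP//B3LYP-D3(BJ)/def2-SVP in the gas phase. How far apart do the two zeros lie? Counted from the complex of the two partners the barrier in electronic energy at B3LYP-D3(BJ)/def2-SVP in the gas phase is 4.1 kcal/mol higher than counted from the separated molecules. One caution: in a basis of this size each partner borrows the other's basis functions once the two are close, which lowers the complex and the transition state by a few kcal/mol against the separated molecules (basis-set superposition).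

Now the geometries stay fixed and the method of the energy changes. What does each level give? With the saddle point and the minima on both sides kept as optimised at B3LYP-D3(BJ)/def2-SVP, the barrier in electronic energy above the separated molecules in the gas phase comes to 20.0 kcal/mol at B3LYP-D3(BJ)/def2-SVP, 24.7 kcal/mol at B3LYP/6-31G(d), 25.8 kcal/mol at M06-2X/6-311+G(d,p), 27.1 kcal/mol at M06-2X/def2-TZVP and 26.2 kcal/mol at ωB97M-V/def2-TZVP. Each shift can then be read against the level of the geometries. First, in electronic energy in the gas phase, the change from B3LYP-D3(BJ)/def2-SVP to B3LYP/6-31G(d)//B3LYP-D3(BJ)/def2-SVP raises the barrier, counted from the separated molecules, by 4.7 kcal/mol. Next, in electronic energy in the gas phase, the change from B3LYP-D3(BJ)/def2-SVP to M06-2X/6-311+G(d,p)//B3LYP-D3(BJ)/def2-SVP raises the barrier, counted from the separated molecules, by 5.8 kcal/mol. Finally, in electronic energy in the gas phase, the change from B3LYP-D3(BJ)/def2-SVP to M06-2X/def2-TZVP//B3LYP-D3(BJ)/def2-SVP raises the barrier, counted from the separated molecules, by 7.1 kcal/mol.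

What remains is the medium around the reacting pair, treated as a continuum. With the first solvent, the barrier, counted from the separated molecules, falls by 1.7 kcal/mol on the way from the gas phase into a conductor-like polarizable continuum model of acetonitrile, at B3LYP-D3(BJ)/def2-SVP, in electronic energy. Alongside this result, the barrier, counted from the separated molecules, falls by 1.5 kcal/mol on the way from the gas phase into the SMD (solvation model based on density) continuum model of acetonitrile, at B3LYP-D3(BJ)/def2-SVP, in electronic energy. With the second solvent, the barrier, counted from the separated molecules, moves by 1.0 kcal/mol on the way from the gas phase into a conductor-like polarizable continuum model of toluene, at B3LYP-D3(BJ)/def2-SVP, in electronic energy: the two values count as about the same. Its other model completes the comparison: the barrier, counted from the separated molecules, moves by 0.8 kcal/mol on the way from the gas phase into the SMD (solvation model based on density) continuum model of toluene, at B3LYP-D3(BJ)/def2-SVP, in electronic energy: the two values count as about the same.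

Where does the step lead? The path ends at `COC1=C(OC)C[C@H](CF)OC1`, whose ring holds six atoms and one carbon-carbon double bond. The step has a -18.9 kcal/mol reaction energy between the minima at the two ends of the path, in electronic energy at ωB97M-V/def2-TZVP//B3LYP-D3(BJ)/def2-SVP in the gas phase. The path shows a -17.7 kcal/mol reaction energy between the minima at the two ends of the path, in electronic energy at B3LYP-D3(BJ)/def2-SVP in the gas phase.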